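`O[C:3](N[CH:2]=[CH2:5])=[O:9]`

Four atoms make up the ring in which the bonds change at the saddle point: C3, C2, C5 and O9. What do the drawn structures say about them? In the reactant `O[C:3](N[CH:2]=[CH2:5])=[O:9]`, C3 is the carbon of the acid group, doubly bonded to O9 and singly bonded to a hydroxyl oxygen and to the nitrogen. The nitrogen carries C2, and C2 is doubly bonded to the methylene end C5. In the product `O[C@:3]12N[C@H:2]1[CH2:5][O:9]2`, C3-C2 forms and C5-O9 forms. C2-C5 drops to a single bond, and C3-O9 drops to a single bond as well. The nitrogen already joins C3 and C2, so the new bond between them closes a ring of three atoms, which shares that bond with a ring of four atoms in the bicyclic product.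

What has to be known before any energy can be read? A sceptic asks where the geometries come from, which kind of energy is meant and from where the climb is counted. The saddle point and the minima on both sides were optimised at B3LYP-D3(BJ)/def2-SVP, and every other level is a single point on those structures. For what comes next, energies are given in electronic energy at B3LYP-D3(BJ)/def2-SVP in the gas phase, unless something else is named, and a barrier is counted from the minimum at the reactant end of the path.

How high is the climb to the saddle point, and how does the number move when the level changes? The calculation finds that, with the saddle point and the minima on both sides kept as optimised at B3LYP-D3(BJ)/def2-SVP, the barrier in electronic energy above the minimum at the reactant end of the path in the gas phase comes to 90.9 kcal/mol at M06-2X/def2-TZVP, 90.0 kcal/mol at ωB97M-V/def2-TZVP and 95.2 kcal/mol at B3LYP-D3(BJ)/def2-SVP.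

Where does the path end relative to its start? At the geometry's own level the calculation gives a reaction energy of 72.2 kcal/mol in electronic energy between the minima at the two ends of the path at B3LYP-D3(BJ)/def2-SVP in the gas phase. The first of the two single-point levels gives a reaction energy of 63.9 kcal/mol in electronic energy between the minima at the two ends of the path at M06-2X/def2-TZVP//B3LYP-D3(BJ)/def2-SVP in the gas phase. The second gives a reaction energy of 64.5 kcal/mol in electronic energy between the minima at the two ends of the path at ωB97M-V/def2-TZVP//B3LYP-D3(BJ)/def2-SVP in the gas phase.

What remains is the size of each shift in the barrier against the level of the geometry, taken in the same order of levels. According to the calculation, going from B3LYP-D3(BJ)/def2-SVP to M06-2X/def2-TZVP//B3LYP-D3(BJ)/def2-SVP, in electronic energy in the gas phase, lowers the barrier, counted from the minimum at the reactant end of the path, by 4.3 kcal/mol. For the other functional, the calculation finds that going from B3LYP-D3(BJ)/def2-SVP to ωB97M-V/def2-TZVP//B3LYP-D3(BJ)/def2-SVP, in electronic energy in the gas phase, lowers the barrier, counted from the minimum at the reactant end of the path, by 5.3 kcal/mol.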